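Note to self, read the groups off the drawing: `C/[N+:3]([CH2-:1])=[CH:7]/C.Br[C:2]#[CH:4]>>C[N:3]1[CH2:1][CH:4]=[C:2](Br)[C@H:7]1C`. On the azomethine ylide, `C/[N+:3]([CH2-:1])=[CH:7]/C`, C7 carries a methyl group and a hydrogen, C1 is a bare methylene end with the formal negative charge, and N3 between them carries a methyl group and the formal positive charge. On the alkyne, `Br[C:2]#[CH:4]`, C2 carries the bromine and C4 a hydrogen. As drawn, from left to right, this step is a 1,3-dipolar cycloaddition of an azomethine ylide to an alkyne. The product, `C[N:3]1[CH2:1][CH:4]=[C:2](Br)[C@H:7]1C`, is a neutral ring of five atoms: N3, C1, C4, C2, C7. Two bonds are new, C7-C2 and C1-C4. No bond is broken outright. C7-N3 drops to a single bond, and C2-C4, a triple bond in the alkyne, is a double bond in the ring. C7 is a stereocentre as drawn, carrying a methyl group, a hydrogen, N3 and C2. The comparison is of electronic energies in the gas phase; reaction energies are differences between the separate, relaxed molecules of the two sides; both levels are run on one set of geometries, from B3LYP-D3(BJ)/def2-SVP. The reaction energy of this step is -91.5 kcal/mol at B3LYP-D3(BJ)/def2-SVP, -93.1 kcal/mol at ωB97M-V/def2-TZVP, a shift of -1.6 kcal/mol. Within the class, over 482 counted steps, the shift has a median of -3.8 kcal/mol, eight of ten from -5.5 kcal/mol to -1.4 kcal/mol; this step is among those counted and lies inside that span. On a further step of the class, take 3.8 kcal/mol off the value at B3LYP-D3(BJ)/def2-SVP, and the result estimates its reaction energy at ωB97M-V/def2-TZVP, allowing 2.4 kcal/mol (how far the span above reaches from its median); it is the shift's spread that the margin measures: how near either level comes to the true value is another matter. This step by the rule: -91.5 kcal/mol less 3.8 kcal/mol comes to -95.3 kcal/mol; at ωB97M-V/def2-TZVP the calculation gives -93.1 kcal/mol; 2.2 kcal/mol apart, inside the margin.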